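Which groups sit on or next to the reacting atoms in `O=c1o[cH:9][cH:4][cH:2][c:5]1F.FC(F)[C:8]#[CH:7]>>O=C1O[C@H:9]2[CH:4]=[CH:2][C@:5]1(F)[CH:7]=[C:8]2C(F)F`? As drawn, from left to right, this step is a Diels-Alder reaction of a 2-pyrone with an alkyne.

On the pyrone, C5 carries a fluorine and is bonded to the carbonyl carbon, while C9 carries a hydrogen and is bonded to the ring oxygen. On the alkyne, C7 is the terminal carbon and carries a hydrogen, and C8 carries the difluoromethyl group.

Which atoms join? C5-C7 forms at the terminal end of the alkyne, and C9-C8 forms at its substituted end.

What becomes of the bonds already present? In the pyrone ring, C5-C2 and C4-C9 each drops to a single bond, and C2-C4 rises to a double bond. C7-C8, a triple bond in the alkyne, is a double bond in the product.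

What shape does the product have? C5 and C9 are joined by three bridges of two atoms each: C2 and C4, C7 and C8, and the carbonyl carbon with the ring oxygen.

The geometries are those optimised in the gas phase, and a solvent model enters by single-point energies on them; every barrier is taken from the separated molecules; every barrier here is an electronic energy at B3LYP-D3(BJ)/def2-SVP. This step's barrier is 14.0 kcal/mol in the gas phase and 15.8 kcal/mol in a conductor-like polarizable continuum model of acetonitrile: a change of +1.8 kcal/mol. Among the steps counted for the class, 389 in all, the barrier shifts by a median of +1.3 kcal/mol, in eight of ten steps by +0.4 kcal/mol to +2.2 kcal/mol; this step belongs to those counted and lies within that span. If a further step of this class is in question, the barrier in the conductor-like model of acetonitrile is estimated as the one in the gas phase plus 1.3 kcal/mol; the margin that goes with the estimate is 0.9 kcal/mol, the span's greatest distance from the median; the margin is on the shift alone, not on how true the continuum model is; more than half of the median shift is margin here (0.9 kcal/mol of 1.3 kcal/mol): the direction carries to a further step, the size much less so. Taking this step as the case, 14.0 kcal/mol plus 1.3 kcal/mol is 15.3 kcal/mol; computed in the conductor-like model of acetonitrile, the barrier is 15.8 kcal/mol; the two lie 0.5 kcal/mol apart, inside the margin; without the 1.3 kcal/mol of the rule the gap is 1.8 kcal/mol.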